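Let us put two molecules on the board, `COc1ccc([C:4]#[N+:2][CH2-:9])cc1` and `FC[C:5]#[CH:8]`, and stay with the drawings for a while. In the chain of three atoms, C4 carries the methoxyphenyl ring, N2 bears the formal positive charge, and C9 is a methylene end with the formal negative charge. In the alkyne, C5 carries the fluoromethyl group and C8 carries a hydrogen. Both ends of the chain must bond to the triple bond, and we have two ways of pairing them.

One pairing is `COc1ccc([C:4]#[N+:2][CH2-:9])cc1.FC[C:5]#[CH:8]>>COc1ccc([C:4]2=[N:2][CH2:9][CH:8]=[C:5]2CF)cc1`: C4-C5 forms and C9-C8 forms, and we call this the substituted carbon at substituted carbon path. The other pairing is `COc1ccc([C:4]#[N+:2][CH2-:9])cc1.FC[C:5]#[CH:8]>>COc1ccc([C:4]2=[N:2][CH2:9][C:5](CF)=[CH:8]2)cc1`: C4-C8 forms and C9-C5 forms, and we call this the substituted carbon at unsubstituted carbon path. The starting molecules are the same in both; what differs is which alkyne carbon meets which end of the chain.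

Each product has a five-membered ring. In `COc1ccc(C2=NCC=C2CF)cc1` the fluoromethyl group stands on the ring carbon beside the one bearing the methoxyphenyl ring; in `COc1ccc(C2=NCC(CF)=C2)cc1` it stands on the ring carbon beside the methylene.

We have three things to ask, and we leave them open. How far has each new bond come at the transition state? How high is each barrier? And how do the two products compare in energy?

We fix the measure of progress at the outset: by bond order is meant the Wiberg bond order in the IAO basis, at B3LYP-D3(BJ)/def2-SVP. We begin with the pairing of C4 to C5, where the calculation has it that C4-C5 has covered 16% of the way to its product bond order at the transition state of the substituted carbon at substituted carbon path, and C9-C8 has covered 21% of the way to its product bond order. Now we turn to the other pairing, with the same chain ends on the opposite alkyne carbons. Here C4-C8 has covered 19% of the way to its product bond order at the transition state of the substituted carbon at unsubstituted carbon path, and C9-C5 has covered 16% of the way to its product bond order.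

Where do these saddle points stand on their paths? The transition state is early in both paths. Set side by side, the two paths are about the same in the mean share of their change in bond order that the two forming bonds have made and the synchronicity, all at the transition state.

We come to energies now. Unless something else is named, an energy here is an electronic energy at ωB97M-V/def2-TZVP on geometries from B3LYP-D3(BJ)/def2-SVP in the gas phase, and a barrier is counted from the separated molecules. Each path has its barrier, and the barrier in electronic energy above the separated molecules at ωB97M-V/def2-TZVP//B3LYP-D3(BJ)/def2-SVP in the gas phase on the substituted carbon at unsubstituted carbon path, 5.4 kcal/mol, and that on the substituted carbon at substituted carbon path, 4.5 kcal/mol, are about the same. Set against each other, the barrier in electronic energy above the separated molecules at ωB97M-V/def2-TZVP//B3LYP-D3(BJ)/def2-SVP in the gas phase of the substituted carbon at substituted carbon path and that of the substituted carbon at unsubstituted carbon path lie 0.9 kcal/mol apart, which counts as about the same.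

Can we name one path from these two barriers? The substituted carbon at substituted carbon path and the substituted carbon at unsubstituted carbon path lie too close to name a winner.

What about the two products on the board? The reaction energy in electronic energy between the separate, relaxed molecules of the two sides at ωB97M-V/def2-TZVP//B3LYP-D3(BJ)/def2-SVP in the gas phase on the substituted carbon at substituted carbon path, -96.2 kcal/mol, is higher than that on the substituted carbon at unsubstituted carbon path, -98.0 kcal/mol.

Last, we take the pair of barriers once more, from the calculation that gave the geometries: the barrier in electronic energy above the separated molecules at B3LYP-D3(BJ)/def2-SVP in the gas phase on the substituted carbon at unsubstituted carbon path, 2.4 kcal/mol, and that on the substituted carbon at substituted carbon path, 1.7 kcal/mol, are about the same.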